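Two bonds have to be made in `c1ccc([N-:8][N+:5]#[CH:6])cc1.CC[C:7]#[CH:9]>>CC[c:7]1[n:8](-c2ccccc2)[n:5][cH:6][cH:9]1`: C6-C9 and N8-C7, and the drawing marks no bond as broken. The step drawn here, read from left to right, is a 1,3-dipolar cycloaddition of a nitrile imine to an alkyne.

Take nothing on trust and check the partners atom by atom. In `[CH:6]#[N+:5][N-:8]c1ccccc1` a chain runs from C6 through N5 to N8. The phenyl ring stands on N8, which carries the formal negative charge, and N5 carries the formal positive one. C6 bears one hydrogen and is joined to N5 by a triple bond. In `[CH:9]#[C:7]CC` a triple bond joins C9, which bears the terminal hydrogen, to C7, which bears the ethyl group. C6 and N8 are the two ends of the chain, and C9 and C7 are the two ends of the triple bond, so a ring closes once both new bonds stand.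

Now count that ring in `CC[c:7]1[cH:9][cH:6][n:5][n:8]1-c1ccccc1`: C7, N8, N5, C6 and C9, five atoms. The ethyl group stands on C7, right beside the phenyl-bearing N8, and C6 and C9 each bear one hydrogen. The right side carries no formal charge. C6-N5 and C9-C7, both drawn triple on the left, are ring bonds on the right, and N5-N8 is a ring bond there too.

Drawings carry connections and formal charges alone; height and sequence have to come from the calculation. Here the level is B3LYP-D3(BJ)/def2-SVP in the gas phase, energies are told in electronic energy and a barrier is measured from the complex of the two partners, save where something else is named. By bond order is meant the Wiberg bond order in the IAO basis, by charge the IAO charge.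

Take C6-C9 and N8-C7 as the bonds to watch. What do they measure near the reactant end of the stretch? The point at 1% of the stretch of the path in which the bonds change has an electronic energy at B3LYP-D3(BJ)/def2-SVP in the gas phase of 7.3 kcal/mol above the complex of the two partners, with 2.57 Å for C6-C9 (bond order 0.08), 2.71 Å for N8-C7 (0.06).

Where, then, does the transition state lie? The transition state comes at 16% of the stretch of the path in which the bonds change. And how far have the two forming bonds come there? At the transition state the two forming bonds stand, on average, at 15% of their change in bond order; under 40% counts as early and over 60% as late, so it is early; the per cent of the stretch measures something else, the place on the way.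

How high is that saddle point? The calculation finds a barrier that comes to 9.9 kcal/mol in electronic energy above the complex of the two partners at B3LYP-D3(BJ)/def2-SVP in the gas phase. Beside it stands a barrier that comes to 12.6 kcal/mol in electronic energy above the complex of the two partners at ωB97M-V/def2-TZVP//B3LYP-D3(BJ)/def2-SVP in the gas phase.

Do C6-C9 and N8-C7 change together, or one after the other? Along the path C6-C9 changes before N8-C7. Where on the stretch does each bond reach the midpoint of its change? C6-C9 has made half of its change by 36% of the stretch of the path in which the bonds change, and N8-C7 has made half of its change by 58% of that stretch. Along the path the bonds change in one stage.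

What do C6-C9 and N8-C7 measure further along the stretch? The point at 75% of the stretch of the path in which the bonds change has an electronic energy at B3LYP-D3(BJ)/def2-SVP in the gas phase of 52.1 kcal/mol below the complex of the two partners, with 1.46 Å for C6-C9 (bond order 1.14), 1.85 Å for N8-C7 (0.85). From the point at 75% of that stretch the energy has 48.9 kcal/mol yet to fall to the minimum at the product end of the path. The reaction as drawn has a reaction energy of -101.0 kcal/mol in electronic energy between the minima at the two ends of the path at B3LYP-D3(BJ)/def2-SVP in the gas phase.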